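In `Fc1ccccc1[C:2]#[N+:7][O-:1].COC(=O)[C:5]#[C:8]C(F)(F)F>>COC(=O)[c:5]1[o:1][n:7][c:2](-c2ccccc2F)[c:8]1C(F)(F)F`, which bonds have to be made and broken, and how high is the barrier to doing it?

Two bonds have to be made, C2-C8 and O1-C5, and no bond has to be broken outright. Start with C2-C8. C2 is the carbon of the nitrile oxide, joined on one side to the fluorinated benzene ring and on the other side by a triple bond to N7. C8 is the alkyne carbon that bears the trifluoromethyl group. Now O1-C5. O1 is the oxygen on N7 and carries the formal negative charge as drawn, while C5 is the alkyne carbon that bears the methyl ester group. N7 carries the formal positive charge. The chain C2, N7, O1 therefore has an end on each side, and the alkyne offers two ends to meet them.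

What gives way is bond order. The triple bond C2-N7 becomes a bond of the product's ring, and the triple bond C8-C5 becomes one too. N7-O1 is drawn as a single bond on both sides of the arrow, and the formal charges on N7 and O1 are gone in the product.

Walk around that ring: O1, N7, C2, C8, C5, and back to O1. The ester group stands on C5, next to O1. The trifluoromethyl group stands on C8, next to C2, which carries the fluorinated benzene ring. None of the bonds inside these three groups stands among those that change, and every atom of both reactants is still there in the product.

The calculation treats all of this as one step, and at its transition state the reacting atoms form a ring of five atoms: C2, N7, O1, C5 and C8. Now for the height of that saddle point.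

Energies are electronic, at B3LYP-D3(BJ)/def2-SVP; the barrier is counted from the complex of the two partners; each number in a solvent rests on single points at the gas-phase geometries and is set against the gas phase; 0.5 kcal/mol or less counts as about the same.

The calculation finds a barrier of 16.4 kcal/mol in the gas phase.

For acetonitrile, the conductor-like model lowers the barrier by 1.7 kcal/mol; SMD lowers it by 1.6 kcal/mol.

For toluene, the conductor-like model lowers the barrier by 0.9 kcal/mol; SMD lowers it by 0.8 kcal/mol.

Acetonitrile leaves the barrier 0.8 kcal/mol below where toluene leaves it, both in the conductor-like model.

Charges are IAO charges.

The labelled atoms are the carbon C2, the nitrogen N7 and the oxygen O1 of the nitrile oxide and the carbons C5 and C8 of the alkyne; at them C2-C8 and O1-C5 form, C2-N7 and C8-C5 give up their triple bonds for ring bonds, and N7-O1 is drawn as a single bond on both sides.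

The labelled atoms bear about as much charge, whatever its sign, at the transition state as at the reactant end of the path.

In every 100 steps computed alike whose labelled atoms bear about as much charge, signs aside, at the transition state, acetonitrile in the conductor-like model lowers the barrier in 54, raises it in 13 and leaves it about the same in 33: this step belongs to the 54 with the lower barrier; in SMD acetonitrile lowers this step's barrier.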